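In `CC(C)C[C:8]#[N+:2][N-:3][CH:5]=[CH2:7]>>CC(C)C[C:8]1=[N:2][N:3]=[CH:5][CH2:7]1` one bond has to be made, C8-C7, and none has to be broken. The step drawn here, read from left to right, is a 1,5-electrocyclisation of an N-vinyl nitrile imine. The reactant is an open chain with formal charges on two adjacent nitrogens: N2 is positive and N3 is negative. C8 carries an isobutyl group and is triply bonded to N2. N3 carries the vinyl group, in which C5 bears one hydrogen and is doubly bonded to C7, a terminal methylene with two hydrogens. The product is a five-membered ring of C8, N2, N3, C5 and C7 with no formal charge on any atom. C8-C7 closes this ring. C8-N2 drops to a double bond, N3-C5 rises to a double bond, and C5-C7 drops to a single bond. C7 is now a ring methylene bonded to C8 and C5. All energies are electronic energies in the gas phase; by reaction energy is meant the difference between the reactant and the product, each at its lowest located minimum; the geometries come from B3LYP-D3(BJ)/def2-SVP and stay the same at both levels. At B3LYP-D3(BJ)/def2-SVP this step's reaction energy is -36.6 kcal/mol; at ωB97M-V/def2-TZVP it is -48.0 kcal/mol, a shift of -11.4 kcal/mol. For this class (133 counted steps), shifts run from -12.4 kcal/mol to -10.3 kcal/mol in eight cases of ten, with a median of -11.2 kcal/mol; this step is among those counted and lies inside that span. For a further step of this class, the reaction energy at ωB97M-V/def2-TZVP is estimated as the one at B3LYP-D3(BJ)/def2-SVP less 11.2 kcal/mol, give or take 1.2 kcal/mol, as far as that span reaches from the median; what the margin covers is the shift's spread among the counted steps, not the error of either level. On this step: -36.6 kcal/mol less 11.2 kcal/mol gives -47.8 kcal/mol, where ωB97M-V/def2-TZVP gives -48.0 kcal/mol; the two values lie 0.2 kcal/mol apart, inside the margin.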